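A: Look at what sits on the reacting atoms in `O=[N+]([O-])c1cccc(-c2cc[c:5](-[c:6]3[n:9][o:3][c:1](=O)[o:7]3)s2)c1>>O=[C:1]=[O:3].O=[N+]([O-])c1cccc(-c2cc[c:5]([N:9]=[C:6]=[O:7])s2)c1`. The reactant holds a five-membered ring of two carbons, two oxygens and one nitrogen, joined to a thiophene. C5 is the thiophene carbon next to sulfur, and it carries C6. C6 is bonded to N9 and O7, N9 to O3, and both O3 and O7 to C1, which also bears a carbonyl oxygen. The other carbon next to sulfur carries a nitrophenyl group.

B: Which bonds must change?

A: C5-N9 forms, while C5-C6, N9-O3 and C1-O7 break. C1 leaves with O3 and its carbonyl oxygen as carbon dioxide. N9, C6 and O7 stay on C5 as the isocyanate.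

The step drawn here, read from left to right, is a loss of carbon dioxide from a dioxazolone to an isocyanate (the Lossen type).

B: What would one expect from the structures alone?

A: The forecaster reasoned that the main cost lay in stretching the nitrogen-oxygen bond and the ring carbon-oxygen bond. The forecaster judged the nitrogen-oxygen bond weak and the ring pre-organized. The thienyl group was expected to support a bridged transition state. For the energy of reaction, the forecaster reasoned that carbon dioxide and the isocyanate should be very stable products, gained in exchange for a ring with a weak nitrogen-oxygen bond.

B: How high is the climb?

A: Unless something else is named, barriers are counted from the reactant at its lowest located minimum and given in electronic energy, in the gas phase, at ωB97M-V/def2-TZVP//B3LYP-D3(BJ)/def2-SVP. The climb to the saddle point comes out as a barrier of 44.0 kcal/mol above the reactant at its lowest located minimum, in electronic energy at ωB97M-V/def2-TZVP//B3LYP-D3(BJ)/def2-SVP in the gas phase.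

The blind forecast of 32.0 kcal/mol for the barrier in electronic energy above the reactant at its lowest located minimum at ωB97M-V/def2-TZVP//B3LYP-D3(BJ)/def2-SVP in the gas phase turned out 12.0 kcal/mol too low.

B: Does the count have a second starting point?

A: It does: the path itself gives a barrier of 43.4 kcal/mol above the minimum at the reactant end of the path, in electronic energy at ωB97M-V/def2-TZVP//B3LYP-D3(BJ)/def2-SVP in the gas phase.

B: And if the structures stay and the method changes?

A: Keeping the structures of the saddle point and of the minima on both sides as B3LYP-D3(BJ)/def2-SVP gave them, the barrier in electronic energy above the reactant at its lowest located minimum in the gas phase is 40.7 kcal/mol at B3LYP-D3(BJ)/def2-SVP, 39.6 kcal/mol at B3LYP-D3(BJ)/6-31G(d), 46.0 kcal/mol at M06-2X/6-311+G(d,p), 45.1 kcal/mol at ωB97X-D/def2-TZVP and 44.0 kcal/mol at ωB97M-V/def2-TZVP.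

B: How does each method stand against the one that made the geometries?

A: In electronic energy in the gas phase, the change from B3LYP-D3(BJ)/def2-SVP to B3LYP-D3(BJ)/6-31G(d)//B3LYP-D3(BJ)/def2-SVP lowers the barrier, counted from the reactant at its lowest located minimum, by 1.1 kcal/mol. Next, in electronic energy in the gas phase, the change from B3LYP-D3(BJ)/def2-SVP to ωB97X-D/def2-TZVP//B3LYP-D3(BJ)/def2-SVP raises the barrier, counted from the reactant at its lowest located minimum, by 4.4 kcal/mol. For the last comparison, in electronic energy in the gas phase, the change from B3LYP-D3(BJ)/def2-SVP to M06-2X/6-311+G(d,p)//B3LYP-D3(BJ)/def2-SVP raises the barrier, counted from the reactant at its lowest located minimum, by 5.3 kcal/mol.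

B: What about a surrounding medium?

A: Start with toluene: the barrier, counted from the reactant at its lowest located minimum, moves by 0.3 kcal/mol on the way from the gas phase into a conductor-like polarizable continuum model of toluene, at B3LYP-D3(BJ)/def2-SVP, in electronic energy: the two values count as about the same. The second toluene model reads alike: the barrier, counted from the reactant at its lowest located minimum, moves by 0.4 kcal/mol on the way from the gas phase into the SMD (solvation model based on density) continuum model of toluene, at B3LYP-D3(BJ)/def2-SVP, in electronic energy: the two values count as about the same.

B: And acetonitrile?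

A: With the first model, the barrier, counted from the reactant at its lowest located minimum, moves by 0.6 kcal/mol on the way from the gas phase into a conductor-like polarizable continuum model of acetonitrile, at B3LYP-D3(BJ)/def2-SVP, in electronic energy: the two values count as about the same. With the second, the barrier, counted from the reactant at its lowest located minimum, moves by 0.8 kcal/mol on the way from the gas phase into the SMD (solvation model based on density) continuum model of acetonitrile, at B3LYP-D3(BJ)/def2-SVP, in electronic energy: the two values count as about the same.

B: Where does the step lead?

A: The path ends on a reaction energy of -39.2 kcal/mol between the minima at the two ends of the path, in electronic energy at ωB97M-V/def2-TZVP//B3LYP-D3(BJ)/def2-SVP in the gas phase. The geometry's own method gives a reaction energy of -44.7 kcal/mol between the minima at the two ends of the path, in electronic energy at B3LYP-D3(BJ)/def2-SVP in the gas phase. The full separation shows a reaction energy of -35.8 kcal/mol between the separate, relaxed molecules of the two sides, in electronic energy at ωB97M-V/def2-TZVP//B3LYP-D3(BJ)/def2-SVP in the gas phase.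

The blind forecast of -62.0 kcal/mol for the reaction energy in electronic energy between the separate, relaxed molecules of the two sides at ωB97M-V/def2-TZVP//B3LYP-D3(BJ)/def2-SVP in the gas phase turned out 26.2 kcal/mol too low.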